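Two bonds have to break in `COC(=O)[C:5]1=[C:7](Br)[C@@H:4]2CC[C@H:9]1[C:8]2=[O:1]>>COC(=O)[C:5]1=[CH:9]CC[CH:4]=[C:7]1Br.[C-:8]#[O+:1]`: C4-C8 and C9-C8, the two links that tie the ketone carbon C8 into the ring system. Nothing has to be made from scratch: no pair of atoms that stands apart on the left ends up bonded on the right. The rest is a change of bond type. C4-C7 rises to a double bond, C5-C9 rises to a double bond, and C7-C5 drops to a single bond. C8-O1 is a double bond in the ketone and is drawn as a triple bond in the small molecule that leaves.

As drawn, from left to right, this step is a cheletropic loss of carbon monoxide from a cyclic ketone to a diene.

Take the left side the way a synthetic chemist reads a drawing. The reactant holds a six-membered carbon ring with a one-carbon bridge across it, and that bridge is the carbonyl group. The bridge ends on C4 and C9, the two bridgehead carbons, each of which carries one hydrogen. The other ring members are two methylene groups and the pair C7 and C5, joined by the drawn double bond. The bromine stands on C7 and the ester group on C5. C4 is bonded to C7, and C9 is bonded to C5. The two bonds that break sit in different surroundings: C4-C8 on the bromine side and C9-C8 on the ester side. On the right, the ester group is still on C5, the bromine is still on C7, the two methylene groups are untouched, and the ring has become a diene.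

That leaves a few things open for anyone who wants this diene. How high is the climb to the transition state? Where along the path does that transition state lie? Do the two bonds to C8 go together, or one after the other? And how do the two ends of the path compare in energy?

Throughout, barriers are counted from the minimum at the reactant end of the path; unless something else is named they are given in electronic energy, in the gas phase, at B3LYP-D3(BJ)/def2-SVP. For the bonds, the bond orders are of Wiberg's kind, in the IAO basis and the charges are IAO charges.

The thing to watch along the path is the pair of distances from C8 to C4 and to C9, with their bond orders. On the computed path, at 26% of the stretch of the path in which the bonds change the electronic energy at B3LYP-D3(BJ)/def2-SVP in the gas phase is 24.2 kcal/mol above the minimum at the reactant end of the path, with C4-C8 at 1.95 Å (bond order 0.61), C9-C8 at 1.73 Å (0.78).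

Where, then, is the top of the climb? The transition state comes at 52% of the stretch of the path in which the bonds change. Judged by how far the bond changes have come, the transition state is central.

How many stages does the path have? The path has a single stage.

Now the two bridge bonds, each taken over the whole path. C4-C8 reaches half of its change at 42% of the stretch of the path in which the bonds change, and C9-C8 reaches half of its change at 50% of that stretch.

How high is the top? The calculation gives the step a barrier in electronic energy above the minimum at the reactant end of the path at B3LYP-D3(BJ)/def2-SVP in the gas phase that comes to 35.4 kcal/mol, and beside it stands a barrier in electronic energy above the minimum at the reactant end of the path at ωB97M-V/def2-TZVP//B3LYP-D3(BJ)/def2-SVP in the gas phase that comes to 38.0 kcal/mol.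

Now the same two distances at the top of the climb. The calculation has it that at 52% of the stretch of the path in which the bonds change the electronic energy at B3LYP-D3(BJ)/def2-SVP in the gas phase is 35.4 kcal/mol above the minimum at the reactant end of the path, with C4-C8 at 2.21 Å (bond order 0.33), C9-C8 at 2.04 Å (0.42).

In the calculation, the point at 52% of that stretch is not the path's end: its energy stands 25.6 kcal/mol above the minimum at the product end of the path. The step comes out with a reaction energy of 9.8 kcal/mol in electronic energy between the minima at the two ends of the path at B3LYP-D3(BJ)/def2-SVP in the gas phase.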